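`O=[C:6]([N:1]=[N+:2]=[N-:7])[CH2:8]Oc1ccccc1>>[N:7]#[N:2].O=[C:6]=[N:1][CH2:8]Oc1ccccc1`

`O=[C:6]([N:1]=[N+:2]=[N-:7])[CH2:8]Br>>[N:7]#[N:2].O=[C:6]=[N:1][CH2:8]Br`

One class holds both reactions shown: taken from left to right as drawn, either one is a Curtius rearrangement.

Same in both reactions: one molecule on the left-hand side, an acyl azide, and two on the right-hand side, dinitrogen and an isocyanate. In the acyl azide, the carbonyl carbon C6 carries the azide chain N1, N2, N7 and is bonded to the methylene carbon C8. On the right-hand side, N7 and N2 make up the dinitrogen, and the isocyanate is the chain of carbonyl oxygen, C6, N1, C8. The bond changes are identical for the phenoxy member and the bromo member. New on the right-hand side is C8-N1. Gone from the left-hand side are C8-C6 and N1-N2. C6-N1 rises to a double bond, and N2-N7 rises to a triple bond. The one group that is changed sits on C8: a phenoxy group in the phenoxy member, a bromine atom in the bromo member. C8 is itself an atom whose bonds change, and the group stands directly on it on both sides of each reaction. In the phenoxy member, the group's oxygen is the atom bonded to C8, and the phenyl ring is bonded to that oxygen.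

The four reaction energies are electronic energies, computed at B3LYP-D3(BJ)/def2-SVP; for both members the reaction energy is taken between the separate, relaxed molecules of the two sides, right-hand side less left-hand side; lower means further towards the negative; at 1.0 kcal/mol or less apart, two reaction energies are too close to call; in the solvent model no structure is relaxed again: reactants and products stand as optimised in the gas phase.

For the reaction energy in the gas phase the calculation returns -47.9 kcal/mol for the phenoxy member and -45.8 kcal/mol for the bromo member; the two differ by 2.1 kcal/mol, with the phenoxy member the lower.

The phenoxy member's reaction energy in a conductor-like polarizable continuum model of toluene amounts to -47.0 kcal/mol, the bromo member's to -45.2 kcal/mol; the phenoxy member's reaction energy is the lower of the two, by 1.8 kcal/mol.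

Subtracting the phenoxy member's reaction energy from the bromo member's gives the energy of a formal exchange: the bromo member's reaction forwards, the phenoxy member's backwards.

From the gas phase to the conductor-like model of toluene, +0.9 kcal/mol is the shift of the phenoxy member's reaction energy and +0.6 kcal/mol that of the bromo member's; the difference between the two changes by 0.3 kcal/mol, from +2.1 kcal/mol to +1.8 kcal/mol.

The count for this class covers 297 pairs built from 203 reactions: 0.2 kcal/mol is the median size of a difference's change, 0.3 kcal/mol that of a reaction energy's shift; in eight pairs out of ten the change is 0.5 kcal/mol or less; 148 pairs can be ranked in the gas phase, and in the conductor-like model of toluene the ranking is unchanged in 139, reversed in none and lost, as too close, in 9; this pair was itself counted.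

On a further pair from this class, take the difference in the conductor-like model of toluene to be its value in the gas phase: within 0.5 kcal/mol of that value eight times out of ten; in 139 of the 148 ranked pairs the lower member stays the same; one reaction energy alone shifts by 0.3 kcal/mol in the median, more than the 0.2 kcal/mol of a difference but short of double; the counts compare one setting with the other and give no verdict on the continuum model.

This pair's own difference changes by 0.3 kcal/mol between the two settings, within the rule's 0.5 kcal/mol; the phenoxy member stays the lower member, in the gas phase and in the conductor-like model of toluene.

How often such an estimate holds was counted on some computed cases of the class; for further cases it may hold less often.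

The gas-phase reaction energies are better taken from ωB97M-V/def2-TZVP, which on the same geometries gives -57.0 kcal/mol for the phenoxy member and -53.9 kcal/mol for the bromo member.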